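What happens to each reacting atom in this step, and where do I begin reading it?

Begin with this step as drawn, `[H]/[N:4]=[C:8](\C)C=C.C[NH:6][CH3:1]>>C=C[C:8](C)([NH:4][CH3:1])[NH:6]C`, and with the groups on or next to its reacting atoms. By its class are meant the steps of two public data sets, computed anew, that share its pattern of bonds formed, broken and changed in order between the same elements.

The molecule on the left is an imine, `[H]/[N:4]=[C:8](\C)C=C`. Its carbon C8 carries a methyl group and a vinyl group and bears no hydrogen, and a double bond joins it to N4. That nitrogen has one hydrogen and no carbon group of its own. The partner is dimethylamine, `C[NH:6][CH3:1]`. Its nitrogen N6 carries one hydrogen and two methyl groups. The carbon of one of those methyl groups is labelled C1, with three hydrogens on it and N6 as its one other neighbour. That gives four reacting atoms: C8 and N4 from the imine, N6 and C1 from the amine.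

Now compare the two sides of the arrow, bond by bond. C1-N6 breaks, which takes the labelled methyl group off the amine nitrogen. C1-N4 is a new bond, which places that methyl group on the imine nitrogen. N6-C8 forms, joining the amine nitrogen to the imine carbon. C8-N4 drops to a single bond. All four changes belong to the same step, and at the saddle point the four reacting atoms form a ring.

What is new in the product, `C=C[C:8](C)([NH:4][CH3:1])[NH:6]C`, is that C8 now bears two nitrogens, N4 and N6, beside its methyl and vinyl groups. N4 now bears the methyl group C1 and its hydrogen, and N6 bears its remaining methyl group and its hydrogen.

Counted from the separated molecules: electronic energies, gas phase, geometries from B3LYP-D3(BJ)/def2-SVP throughout. At M06-2X/def2-TZVP this step's barrier is 78.5 kcal/mol, at ωB97M-V/def2-TZVP 77.1 kcal/mol: a move by -1.4 kcal/mol. That move has a median of -0.8 kcal/mol in its class (106 steps computed alike) and runs from -1.7 kcal/mol to 0.0 kcal/mol in eight of ten: this step lies inside that span. In eight of ten or more of these steps the class's median, added to the barrier at M06-2X/def2-TZVP, gave the barrier at ωB97M-V/def2-TZVP to within 0.9 kcal/mol: on a next step of the class computed alike allow for that much. This step's own sum, 77.7 kcal/mol, misses its barrier at ωB97M-V/def2-TZVP by 0.6 kcal/mol: within the allowance; with nothing added the two barriers lie 1.4 kcal/mol apart; this step is itself among the 106 steps counted.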